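What is the barrier of this ring closure in two kinds of calculation, and what do I allow for on a next step of its class?

Let us start from the drawing: `Fc1ccc([C:9]#[N+:2][N-:6][C:5](c2ccccc2)=[O:3])cc1>>Fc1ccc(-[c:9]2[o:3][c:5](-c3ccccc3)[n:6][n:2]2)cc1`. As drawn, from left to right, this step is a ring closure of an N-acyl nitrile imine to a 1,3,4-oxadiazole.

Take the groups on the reactant atom by atom. C9 bears an aryl ring with fluorine in the para position, and C9 is joined to N2 by a triple bond. N2 carries the formal positive charge and is bonded to N6, which carries the formal negative charge. N6 is bonded to C5, the carbonyl carbon. C5 bears a phenyl ring with no substituent and is joined to O3 by a double bond. The atoms C9, N2, N6, C5 and O3 make up an open chain, with C9 at one end and O3 at the other.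

Now the bonds that change. C9-O3 forms, and this new bond joins the two ends of the chain. No bond breaks. C5-O3 drops to a single bond. N6-C5 rises to a double bond. C9-N2 drops from the triple bond of the reactant to a double bond.

The product carries no formal charges and holds a new five-membered ring. In it, C9 bears O3, N2 and the fluorinated aryl ring, while C5 bears O3, N6 and the phenyl ring.

Geometries from B3LYP-D3(BJ)/def2-SVP; on them electronic energies in the gas phase, barriers from the reactant at its lowest located minimum. From B3LYP-D3(BJ)/def2-SVP to ωB97M-V/def2-TZVP this step's barrier goes from 6.4 kcal/mol to 5.0 kcal/mol: by -1.4 kcal/mol. Among the 44 steps of its class computed alike the median move is -1.4 kcal/mol; between -2.2 kcal/mol and -1.3 kcal/mol lie eight of ten: this step lies inside that span. Add the class's median to a barrier at B3LYP-D3(BJ)/def2-SVP: in eight of ten or more of these steps the sum lay within 0.8 kcal/mol of the barrier at ωB97M-V/def2-TZVP; on a next step of the class allow for as much. For this step the sum is 5.0 kcal/mol and the barrier at ωB97M-V/def2-TZVP 5.0 kcal/mol: 0.0 kcal/mol apart, within the allowance.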